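`c1ccc([N+:5](=[CH2:4])[O-:1])cc1.N#CC[CH:9]=[CH2:6]`

The bonds to be made are C4-C6 and O1-C9, and the drawing breaks no bond outright: `c1ccc([N+:5](=[CH2:4])[O-:1])cc1.N#CC[CH:9]=[CH2:6]>>N#CC[C@@H:9]1[O:1][N:5](c2ccccc2)[CH2:4][CH2:6]1`. As drawn, from left to right, this step is a 1,3-dipolar cycloaddition of a nitrone to an alkene. In the nitrone, N5 carries a phenyl group and a formal positive charge; it is double-bonded to the methylene carbon C4 and single-bonded to O1, which carries a formal negative charge. O1 and C4 are the two ends of the dipole, and N5 is its middle atom. The alkene has a methylene end, C6, and a substituted end, C9, which bears a cyanomethyl group and one hydrogen. The new bond C4-C6 joins the two methylene carbons, and the new bond O1-C9 joins the oxygen of the nitrone to the substituted alkene carbon. C4-N5 drops to a single bond, and C6-C9 drops to a single bond. At the saddle point the reacting atoms form a ring of five atoms, in the endo arrangement. The product holds a new five-membered ring with oxygen and nitrogen side by side, and it carries no formal charges. C9 now bears the ring oxygen and is a stereocentre, drawn in one configuration. Measured from the separated molecules, the two barriers share one level, B3LYP-D3(BJ)/def2-SVP, which also gave geometries and harmonic frequencies; each gas counts as ideal, 1 atm, 298.15 K; in this class two molecules meet at the saddle point. A Gibbs free energy of activation adds to the electronic barrier the changes in zero-point energy, thermal enthalpy and, times minus the temperature, entropy. In free energy the barrier of this step reads 16.7 kcal/mol, in electronic energy 2.2 kcal/mol: they differ by the correction, +14.5 kcal/mol. By itself the entropy term is +13.5 kcal/mol: two molecules that moved freely are one unit at the saddle point, and that motion is now vibration. The class is counted over 318 steps: their median correction is +14.6 kcal/mol, and four in five of them fall between +13.6 kcal/mol and +15.5 kcal/mol; the step told here lies inside that range. To estimate a further step of this class, add 14.6 kcal/mol to its electronic barrier and expect to be within 1.0 kcal/mol, as for at least four in five counted steps. 2.2 kcal/mol plus 14.6 kcal/mol makes 16.8 kcal/mol; computed: 16.7 kcal/mol; the gap, 0.1 kcal/mol, lies inside the margin.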